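The bonds to be made and broken stand in `[O:1]=[CH2:7].C[CH:8]([OH:3])[CH2:9]N>>C[CH:8]=[O:3].N[CH2:9][CH2:7][OH:1]`: C7-C9 and O1-H3 form, C9-C8 and H3-O3 break. A carbon-carbon bond forms, a hydrogen-oxygen bond forms, a carbon-carbon bond breaks, a hydrogen-oxygen bond breaks, a carbon-oxygen single bond becomes a double bond and a carbon-oxygen double bond becomes a single bond: this step and the other members of its class, steps that start from two molecules, taken from a public data set and computed anew, share this pattern of bonds. Membership goes by the changing bonds and by which of them share an atom, not by what else the molecules bear; the largest member has 10 non-hydrogen atoms.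

One molecule is formaldehyde: C7 is a carbon bearing two hydrogens and double-bonded to O1. The other is an amino alcohol with a chain of three carbons. Its C8 is a secondary alcohol carbon that bears a methyl group, one hydrogen, the oxygen O3 and the neighbouring carbon C9. O3 carries H3, the hydrogen that changes hands. C9 is a methylene carbon bearing a primary amino group. In the same step, C8-O3 rises to a double bond and C7-O1 drops to a single bond. The products are two new molecules. C8 is now the carbonyl carbon of acetaldehyde, with its methyl group and its hydrogen. The new C7-C9 bond gives ethanolamine, a chain of two carbons in which C7 bears the hydroxyl group and C9 bears the amino group. At the saddle point, the reacting atoms O1, C7, C9, C8, O3 and H3 form a ring of six atoms.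

The geometries come from B3LYP-D3(BJ)/def2-SVP; the barriers, electronic energies in the gas phase, count from the separated molecules. +11.9 kcal/mol: by so much this step's barrier moves from B3LYP-D3(BJ)/def2-SVP, 52.9 kcal/mol, to ωB97M-V/def2-TZVP, 64.8 kcal/mol. For that change the class's median is +9.9 kcal/mol over 119 steps computed alike; eight of ten lie between +7.4 kcal/mol and +12.7 kcal/mol; this step lies inside that span. The barrier at ωB97M-V/def2-TZVP of a next step computed alike is estimated by its barrier at B3LYP-D3(BJ)/def2-SVP with the class's median added, give or take 2.8 kcal/mol: of the steps counted, eight of ten or more bear that out. This step's own barriers, 52.9 kcal/mol at B3LYP-D3(BJ)/def2-SVP and 64.8 kcal/mol at ωB97M-V/def2-TZVP, differ by 11.9 kcal/mol; with the median added the sum reads 62.8 kcal/mol and misses by 2.0 kcal/mol: within the allowance. This step is one of the 119 steps counted.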